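Question: for the step drawn below, how high is the barrier, and how far does that number differ from level to level on one set of optimised structures?

The step as drawn is `N#Cc1ccc(/[CH:5]=[CH:11]/[CH:7]=[CH:10]\[CH:9]=[CH:6]/[CH:2]=[CH2:1])cc1>>N#Cc1ccc([C@H:5]2[CH2:1]\[CH:2]=[CH:6]/[CH:9]=[CH:10]\[CH:7]=[CH:11]/2)cc1`. C5 carries the phenyl ring, with the cyano group on that ring para to the chain. C1 is the methylene end of the chain and bears no substituent. C2 and C11, the neighbours of these two ends, carry hydrogen only. C1-C5 forms, and the chain closes to a ring. Counted in the product, that ring has eight carbon atoms. C2-C6, C9-C10 and C7-C11 each rise to a double bond, while C1-C2, C6-C9, C10-C7 and C11-C5 each drop to a single bond.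

As drawn, from left to right, this step is an 8 pi electrocyclic ring closure of an octatetraene. The barrier is counted from the lowest conformer of the tetraene; the reactant end of the computed path is a coiled form of the chain that lies above that conformer, so a height counted from that end is smaller and is not the barrier of the reaction.

Three questions stay open. How high is the barrier at the level of the geometry? What do the other levels give for the same saddle point? And what does each level give for the reaction energy?

The saddle point and the minima on both sides were optimised at B3LYP-D3(BJ)/def2-SVP, and every other level is a single point on those geometries. What follows is electronic energy at B3LYP-D3(BJ)/def2-SVP in the gas phase, with each barrier counted from the reactant at its lowest located minimum, wherever nothing else is named. On the optimised structures, the closure has to cross a barrier of 12.7 kcal/mol above the reactant at its lowest located minimum, in electronic energy at B3LYP-D3(BJ)/def2-SVP in the gas phase. Holding the basis set and changing the functional, the same geometries yield a barrier of 18.6 kcal/mol above the reactant at its lowest located minimum, in electronic energy at B3LYP/def2-SVP//B3LYP-D3(BJ)/def2-SVP in the gas phase. Holding the functional and changing the basis set, the same geometries yield a barrier of 14.0 kcal/mol above the reactant at its lowest located minimum, in electronic energy at B3LYP-D3(BJ)/def2-TZVP//B3LYP-D3(BJ)/def2-SVP in the gas phase.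

Now the two ends of the step. The optimised structures carry a -5.1 kcal/mol reaction energy between the reactant and the product, each at its lowest located minimum, in electronic energy at B3LYP-D3(BJ)/def2-SVP in the gas phase. With the functional changed, the same geometries yield a 1.2 kcal/mol reaction energy between the reactant and the product, each at its lowest located minimum, in electronic energy at B3LYP/def2-SVP//B3LYP-D3(BJ)/def2-SVP in the gas phase. With the basis set changed, the same geometries yield a -1.9 kcal/mol reaction energy between the reactant and the product, each at its lowest located minimum, in electronic energy at B3LYP-D3(BJ)/def2-TZVP//B3LYP-D3(BJ)/def2-SVP in the gas phase.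

How far apart do the barriers stand, measured from the level of the geometry? For the change of functional, going from B3LYP-D3(BJ)/def2-SVP to B3LYP/def2-SVP//B3LYP-D3(BJ)/def2-SVP, in electronic energy in the gas phase, raises the barrier, counted from the reactant at its lowest located minimum, by 5.9 kcal/mol. For the change of basis set, going from B3LYP-D3(BJ)/def2-SVP to B3LYP-D3(BJ)/def2-TZVP//B3LYP-D3(BJ)/def2-SVP, in electronic energy in the gas phase, raises the barrier, counted from the reactant at its lowest located minimum, by 1.3 kcal/mol.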